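`[CH:1]#[N+:7][NH-:5].C[Si](C)(C)C[C:2]#[CH:6]`

Notes to self on this cycloaddition. Bonds to make: C1-C6 forms and N5-C2 forms. Nothing is broken outright. In the drawing, C1-N7 is a triple bond in `[CH:1]#[N+:7][NH-:5]` and C6-C2 is a triple bond in `C[Si](C)(C)C[C:2]#[CH:6]`; both partners are open chains, and the trimethylsilylmethyl group hangs on C2. C6 is the terminal alkyne carbon and carries a hydrogen. N5 carries the formal negative charge, N7 the positive one, and C1 is the carbon end of the three-atom unit.

The product `C[Si](C)(C)C[c:2]1[nH:5][n:7][cH:1][cH:6]1` is a five-membered ring: C2, N5, N7, C1, C6, with the silyl-bearing side chain next to the nitrogen that keeps its hydrogen. At the saddle point the reacting atoms form a ring of five atoms, the same five labels.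

Questions I want answered. How high is the barrier for closing both contacts in the same step? How much energy comes out once the ring is made? And how does the answer depend on the level named beside it?

Convention, so I do not mix things up later: what follows is electronic energy at B3LYP-D3(BJ)/def2-SVP in the gas phase wherever nothing else is named, with each barrier counted from the separated molecules. All structures were optimised there; every other level is a single point on those structures.

At the geometry's own level the calculation gives a barrier in electronic energy above the separated molecules at B3LYP-D3(BJ)/def2-SVP in the gas phase that comes to 6.2 kcal/mol. For the whole step it finds a reaction energy of -109.6 kcal/mol in electronic energy between the separate, relaxed molecules of the two sides at B3LYP-D3(BJ)/def2-SVP in the gas phase.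

Now the other levels, one by one, in order of name. Next comes a barrier in electronic energy above the separated molecules at M06-2X/6-31G(d)//B3LYP-D3(BJ)/def2-SVP in the gas phase that comes to 7.8 kcal/mol. As a shift: set against B3LYP-D3(BJ)/def2-SVP, M06-2X/6-31G(d)//B3LYP-D3(BJ)/def2-SVP raises the barrier, counted from the separated molecules, by 1.6 kcal/mol, both in electronic energy in the gas phase. The step as a whole has a reaction energy of -115.5 kcal/mol in electronic energy between the separate, relaxed molecules of the two sides at M06-2X/6-31G(d)//B3LYP-D3(BJ)/def2-SVP in the gas phase.

Same name with the other basis set: the single points yield a barrier in electronic energy above the separated molecules at M06-2X/6-311+G(d,p)//B3LYP-D3(BJ)/def2-SVP in the gas phase that comes to 9.3 kcal/mol. Here set against B3LYP-D3(BJ)/def2-SVP, M06-2X/6-311+G(d,p)//B3LYP-D3(BJ)/def2-SVP raises the barrier, counted from the separated molecules, by 3.1 kcal/mol, both in electronic energy in the gas phase. Alongside stands a reaction energy of -109.3 kcal/mol in electronic energy between the separate, relaxed molecules of the two sides at M06-2X/6-311+G(d,p)//B3LYP-D3(BJ)/def2-SVP in the gas phase.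

The remaining level returns a barrier in electronic energy above the separated molecules at ωB97M-V/def2-TZVP//B3LYP-D3(BJ)/def2-SVP in the gas phase that comes to 10.0 kcal/mol, and with it a reaction energy of -110.4 kcal/mol in electronic energy between the separate, relaxed molecules of the two sides at ωB97M-V/def2-TZVP//B3LYP-D3(BJ)/def2-SVP in the gas phase. For the comparison I need when quoting a barrier, set against B3LYP-D3(BJ)/def2-SVP, ωB97M-V/def2-TZVP//B3LYP-D3(BJ)/def2-SVP raises the barrier, counted from the separated molecules, by 3.8 kcal/mol, both in electronic energy in the gas phase.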